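`Cl[c:4]1o[cH:9][cH:8][cH:2]1.CC/[CH:6]=[CH:1]/C=O>>CC[C@@H:6]1[C@@:4]2(Cl)O[C@H:9]([CH:8]=[CH:2]2)[C@H:1]1C=O`

`Cl[c:4]1o[cH:9][cH:8][cH:2]1.O=C/[CH:1]=[CH:6]/C(F)(F)F>>O=C[C@@H:1]1[C@@H:9]2O[C@@:4](Cl)([CH:2]=[CH:8]2)[C@H:6]1C(F)(F)F`

Read from left to right, both reactions drawn here are of one class: each is a Diels-Alder reaction.

The single change between the two structures is the group on C6: an ethyl group in the ethyl member, a trifluoromethyl group in the trifluoromethyl member. C6 is itself a reacting atom: the changed group sits directly on an atom that gains a bond. Both members share the diene, a furan whose five-membered ring runs through C4, C2, C8, C9 and the ring oxygen, with chlorine on C4 and double bonds C4-C2 and C8-C9. The partner in each member is an unsaturated aldehyde with a C6-C1 double bond and a formyl group on C1, trans to the group on C6. In both reactions two bonds form, C4-C6 and C9-C1, and no bond between two atoms breaks. C2-C8 rises to a double bond, while C4-C2, C8-C9 and C6-C1 each drop to a single bond. Each product is an oxygen-bridged bicycle: a new six-membered carbon ring of C4, C6, C1, C9, C8 and C2, spanned by the former furan oxygen between C4 and C9. C4 keeps its chlorine, C1 its formyl group and C6 the group that distinguishes the members.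

For either member a barrier is the height above the separated molecules; the barriers are given at B3LYP-D3(BJ)/def2-SVP, in the gas phase, all of them; both kinds of energy are computed on one set of geometries, optimised at B3LYP-D3(BJ)/def2-SVP, with the harmonic frequencies from there; a gap is called only where it is larger than 1.0 kcal/mol; the free energies are for 298.15 K, each molecule taken as an ideal gas at 1 atm; the free energy, unlike the electronic energy, counts that two separate molecules give up free motion to reach one saddle point.

The ethyl member comes to a barrier of 16.6 kcal/mol in electronic energy, the trifluoromethyl member to one of 11.5 kcal/mol, a gap of 5.1 kcal/mol with the trifluoromethyl member as the lower.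

In free energy, the ethyl member has a barrier of 31.4 kcal/mol and the trifluoromethyl member one of 26.7 kcal/mol: the two lie 4.7 kcal/mol apart, and the trifluoromethyl member has the lower barrier.

The change from electronic energy to free energy moves the ethyl member's barrier by +14.8 kcal/mol and the trifluoromethyl member's by +15.2 kcal/mol; with its sign, as the trifluoromethyl member's barrier less the ethyl member's, the gap reads -5.1 kcal/mol and then -4.7 kcal/mol: a move of 0.4 kcal/mol.

Across 3,505 counted pairs of 3,749 reactions in this class, by size, the median move is 15.0 kcal/mol for a barrier and 0.3 kcal/mol for a gap, and eight gaps of ten move by 0.7 kcal/mol or less; of the 2,051 pairs whose gap is called in electronic energy, the order in free energy is the same in 1,832, the reverse in 1 and too close to call in 218; this pair is among those counted.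

Turning to a further pair of the class, the gap in electronic energy stands for the gap in free energy, give or take 0.7 kcal/mol in eight cases of ten; a single barrier is another matter: its median move, 15.0 kcal/mol, is at least twice the gap's, 0.3 kcal/mol; how true the harmonic treatment is lies outside these numbers.

This pair's own move of the gap, 0.4 kcal/mol, lies within the 0.7 kcal/mol that covers eight cases of ten; and the order stands: the lower barrier is the trifluoromethyl member's in electronic energy and in free energy.

How often such an estimate holds was counted on some computed cases of the class; for further cases it may hold less often.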